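What happens in `CC(C)[C@@H:8]1[C@H:9](C)[S:1]1(=O)=O>>CC(C)/[CH:8]=[CH:9]\C.O=[S:1]=O`, and how far does its barrier shift from one surrounding to another?

Take the bonds that have to change, by their labels. C8-S1 breaks, C9-S1 breaks, and C8-C9 rises to a double bond. Nothing new joins atoms that were apart in the reactant: C8 and C9 are already bonded, so the drawn change at that pair is one of bond order alone.

Now look at what holds these atoms in the reactant. C8, C9 and S1 make up a three-membered ring, so each of the three atoms is bonded directly to the other two. S1 carries two oxygen atoms, each drawn with a double bond, and these stay on S1 from start to end. With its two ring bonds and its two oxygens, S1 has four neighbours in the reactant, and it has two in the product. C8 carries an isopropyl group and a hydrogen, C9 carries a methyl group and a hydrogen, and both ring carbons are stereocentres as drawn. The two carbon-sulfur bonds are therefore different bonds: they end on carbons with different substituents.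

On the right of the arrow stand two molecules where the left has one. S1 leaves with both its oxygens as sulfur dioxide. C8 and C9 remain in the organic product, an alkene with the isopropyl group on C8 and the methyl group on C9, each carbon still holding its hydrogen. As drawn, the two groups stand on the same side of the double bond, which makes this the cis alkene. The ring exists in the reactant alone, and neither product contains one. No bond to hydrogen changes, and no atom comes in from outside. Every atom of the reactant ends up in one of the two products.

Each number in a solvent rests on single points at the gas-phase geometries, in electronic energy at B3LYP-D3(BJ)/def2-SVP, and is set against the gas phase; the barrier is counted from the minimum at the reactant end of the path; up to 0.5 kcal/mol counts as about the same. The calculation finds a barrier of 19.7 kcal/mol in the gas phase for this step. For acetonitrile, the conductor-like model lowers the barrier by 0.7 kcal/mol; SMD lowers it by 0.8 kcal/mol. For toluene, the conductor-like model lowers the barrier by 0.3 kcal/mol; SMD lowers it by 0.4 kcal/mol: both count as about the same as in the gas phase. In the conductor-like model the barrier comes out about the same in acetonitrile and in toluene: 0.4 kcal/mol apart. Charges are IAO charges. The labelled atoms are C8, C9 and S1 of the ring as drawn: C8-S1 and C9-S1 break, and C8-C9 rises to a double bond. Signs aside, the labelled atoms bear 0.58 e less charge at the transition state than at the reactant end of the path. Take 100 steps computed alike whose labelled atoms bear over 0.10 e less charge, signs aside, at the transition state: acetonitrile in the conductor-like model lowers the barrier in 30 of them, leaves it about the same in 35 and raises it in 35; this step is among the 30 with the lower barrier; in SMD acetonitrile lowers this step's barrier. On the same geometries the more reliable ωB97M-V/def2-TZVP puts this step's gas-phase barrier about 8 kcal/mol higher than B3LYP-D3(BJ)/def2-SVP does, which would make it about 28 kcal/mol.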